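Which bonds have to be made and broken in `O=C(c1ccc([C:6]#[N+:1][S-:8])cc1)C(F)(F)F.N#C[C:2]#[C:7]C#N>>N#C[c:2]1[c:6](-c2ccc(C(=O)C(F)(F)F)cc2)[n:1][s:8][c:7]1C#N`?

The step drawn here, read from left to right, is a 1,3-dipolar cycloaddition of a nitrile sulfide to an alkyne.

Two bonds have to be made: C6-C2 and S8-C7. Each of them joins an atom of one molecule to an atom of the other. As for breaking, the drawing shows no connection between two atoms that is lost. The other changes are changes of bond order, at two places. C6-N1 is drawn as a triple bond in the nitrile sulfide and stands in the product as a bond of the new ring. C2-C7 is drawn as a triple bond in the alkyne and likewise stands in the product as a bond of that ring.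

Now take the two molecules in turn. In `O=C(c1ccc([C:6]#[N+:1][S-:8])cc1)C(F)(F)F` the reacting unit is the chain of C6, N1 and S8. N1 carries the formal positive charge and S8 the formal negative charge. C6 is attached to a benzene ring, and the para position of that ring holds a trifluoroacetyl group, a ketone whose carbonyl carbon bears a trifluoromethyl group. That group stands apart from all the bonds named so far. In `N#C[C:2]#[C:7]C#N` the two carbons C2 and C7 are joined by the triple bond, and each of them bears one cyano group.

What is new in the product, `N#C[c:7]1[s:8][n:1][c:6](-c2ccc(C(=O)C(F)(F)F)cc2)[c:2]1C#N`, is a five-membered isothiazole ring, closed by C6-C2 and S8-C7. In it C6 bears the aryl group, and C2 and C7 each keep their cyano group.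

Counted from the separated molecules; in this class two molecules meet at the saddle point; all at B3LYP-D3(BJ)/def2-SVP in the gas phase, the geometries and harmonic frequencies too. The energy that vibrations keep at absolute zero, the zero-point energy, differs between starting point and saddle point: that difference is added. This reaction's barrier: 3.3 kcal/mol in electronic energy, 3.5 kcal/mol with zero-point energy; the correction is +0.2 kcal/mol. Over 337 counted reactions of the class: a median of +0.5 kcal/mol, +0.3 kcal/mol to +0.8 kcal/mol for four in five. For a further reaction of the class: its electronic barrier plus 0.5 kcal/mol, margin 0.3 kcal/mol: enough in at least four of five counted reactions. For this reaction the sum is 3.8 kcal/mol, the computed barrier 3.5 kcal/mol: a gap of 0.3 kcal/mol, inside the margin.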